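`CN(C)C(=O)[CH2:8][CH2:9][O:1][C:3](C)=[O:4]>>C[C:3]([OH:4])=[O:1].CN(C)C(=O)[CH:8]=[CH2:9]`

`C[C:3](=[O:4])[O:1][CH2:9][CH2:8]c1ncco1>>C[C:3]([OH:4])=[O:1].c1coc([CH:8]=[CH2:9])n1`

Each of the two reactions drawn here, read from left to right, is an ester pyrolysis (syn elimination of an acid from a carboxylic or carbonic ester).

Both reactions share the same reacting core: an acetate ester on a two-carbon chain. The ester oxygen O1 sits on the methylene carbon C9, and C9 is joined to C8, which carries the hydrogen H8. The acetyl part is also the same in both, with its carbonyl carbon C3 bonded to O1 and its carbonyl oxygen O4 double-bonded to C3. In each reaction, H8-O4 forms, while H8-C8 and C9-O1 break. C8-C9 rises to a double bond, O1-C3 rises to a double bond, and C3-O4 drops to a single bond. The acetyl part ends up as acetic acid, with the former H8 on O4. The one group that is changed sits directly on C8, an atom that loses a bond. In the dimethylcarbamoyl member, C8 carries an amide carbonyl carbon with two methyl groups on the nitrogen. In the oxazol-2-yl member, C8 carries an oxazole ring, attached through the ring carbon between oxygen and nitrogen. The second product keeps that group on a new vinyl unit: a dimethylamide of acrylic acid in the dimethylcarbamoyl member, and a vinyl oxazole in the oxazol-2-yl member.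

No lower barrier is named where the two lie within 1.0 kcal/mol; both levels are asked on one set of geometries, optimised at B3LYP-D3(BJ)/def2-SVP; for either member a barrier is the height above the reactant at its lowest located minimum; every barrier below is an electronic energy in the gas phase.

For the dimethylcarbamoyl member the barrier at M06-2X/def2-TZVP is 46.6 kcal/mol, for the oxazol-2-yl member it is 47.6 kcal/mol; at 1.0 kcal/mol apart the two are too close to call.

The barriers at ωB97M-V/def2-TZVP are 45.0 kcal/mol for the dimethylcarbamoyl member and 46.5 kcal/mol for the oxazol-2-yl member; the gap is 1.5 kcal/mol, and the lower barrier is the dimethylcarbamoyl member's.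

With the change of level the dimethylcarbamoyl member's barrier moves by -1.6 kcal/mol and the oxazol-2-yl member's by -1.1 kcal/mol; with its sign, as the oxazol-2-yl member's barrier less the dimethylcarbamoyl member's, the gap reads +1.0 kcal/mol and then +1.5 kcal/mol: a move of 0.5 kcal/mol.

Among 154 counted pairs that 164 reactions of the class form, the sizes of the moves have these medians: 2.5 kcal/mol for a barrier, 0.3 kcal/mol for a gap; for eight of ten gaps the move is 0.8 kcal/mol or less; the order that is called at M06-2X/def2-TZVP, in 100 pairs, stands at ωB97M-V/def2-TZVP in 98, is turned round in none and is too close to call in 2; this pair is among those counted.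

When a further pair of the class is taken up, what the gap is at M06-2X/def2-TZVP serves as the estimate at ωB97M-V/def2-TZVP, and 0.8 kcal/mol is what eight of ten keep within; a single barrier is another matter: its median move, 2.5 kcal/mol, is at least twice the gap's, 0.3 kcal/mol; what is counted is how the change of level carries through a pair, not the error of either level.

Here the gap moves by 0.5 kcal/mol and so lies within the 0.8 kcal/mol that eight of ten keep; the order of the two is too close to call at M06-2X/def2-TZVP and called at ωB97M-V/def2-TZVP, with the dimethylcarbamoyl member the lower.

How often such an estimate holds was counted on some computed cases of the class; for further cases it may hold less often.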